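Notes to self on this step: `COC(=O)[C:9]1=[C:7](C2OCCO2)[CH2:3][S:1](=O)(=O)[CH2:6]1>>COC(=O)[C:9]([C:7](C1OCCO1)=[CH2:3])=[CH2:6].O=[S:1]=O`.

On seeing these structures the forecaster pictured one concerted motion for the whole change. The step drawn here, read from left to right, is a cheletropic loss of sulfur dioxide from a 3-sulfolene to a diene. The reactant is a five-membered ring holding the sulfone. S1 is bonded to the methylene carbons C3 and C6, C7 and C9 share the ring double bond, C7 carries the cyclic acetal and C9 carries the methyl ester. C3-S1 and C6-S1 break. C7-C9 drops to a single bond, and C3-C7 and C9-C6 rise to double bonds, which leaves the open diene and free sulfur dioxide.

Next the forecaster turned to the substituents. The forecaster reasoned that the ester group should stabilize the diene character developing at the transition state. It expected this to bring the barrier slightly under that of a sulfolene without substituents. The forecaster mistakenly judged the acetal group to be weakly donating through its oxygen (the oxygens are separated from the alkene by a saturated carbon and in fact withdraw inductively). From this it guessed a single figure for the enthalpy barrier. The forecaster reasoned that with both substituents on the alkene carbons the two breaking bonds should behave nearly alike. Still, the forecaster expected C6-S1 to be marginally longer, since the ester-bearing side should take up double-bond character more readily. It thought C3-S1 would lag slightly. The forecaster assumed that both bonds would be stretched well past their normal length and yet stay short of severed. With that much stretching, the transition state should be central, the forecaster concluded.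

On to the optimised structures. Start with the ring, where the calculation has a C3-S1 distance of 1.84 Å at the reactant end of the path and a C6-S1 distance of 1.85 Å. The saddle point between the two sides has a single imaginary frequency of 322i cm-1. Its geometry shows a C3-S1 distance of 2.28 Å at the transition state. The forecast of 2.38 Å for C3-S1 is 0.10 Å longer than the calculated value and counts as a hit. The partner bond comes in with a C6-S1 distance of 2.38 Å. The forecast of 2.44 Å for C6-S1 is 0.06 Å longer than the calculated value and counts as a hit. Side by side, C3-S1 at the transition state, 2.28 Å, is shorter than C6-S1, 2.38 Å. Then the motion that carries the ring apart: C3-S1 makes up 53% of the stretching of the two breaking bonds in the imaginary mode, and C6-S1 makes up 47% of the stretching of the two breaking bonds in the imaginary mode.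

How far have the bonds come? The convention for that, and for the charges further down: the bond orders are of Wiberg's kind, in the IAO basis and the charges are IAO charges, at B3LYP-D3(BJ)/def2-SVP. The bond order of C3-S1 at the transition state, 0.36, and that of C6-S1, 0.31, are about the same. In the carbon frame the saddle point has a C3-C7 bond order of 1.38 at the transition state, a C9-C6 bond order of 1.39 and a C7-C9 bond order of 1.40. C3-S1 has made 52% of its change in bond order, and C6-S1 has made 58% of its change in bond order. On average the two breaking bonds stand at 55% of their change in bond order. The blind forecast that the transition state would be central holds: the transition state is central.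

Charges next, sulfur to begin with: 1.92 e on S1 at the reactant end of the path, then 1.51 e on S1 at the transition state. One methylene end has -0.44 e on C3 at the reactant end of the path, then -0.33 e on C3 at the transition state. The other has -0.44 e on C6 at the reactant end of the path, then -0.30 e on C6 at the transition state.

Energies now, and the convention needs writing down. Barriers are counted from the reactant at its lowest located minimum; unless something else is named they are given in enthalpy, in the gas phase, at ωB97M-V/def2-TZVP//B3LYP-D3(BJ)/def2-SVP. The step as a whole has a reaction energy of 15.5 kcal/mol in enthalpy between the separate, relaxed molecules of the two sides at ωB97M-V/def2-TZVP//B3LYP-D3(BJ)/def2-SVP in the gas phase. Side note on continuum solvent: going from the gas phase to the SMD (solvation model based on density) continuum model of acetonitrile at B3LYP-D3(BJ)/def2-SVP, in electronic energy, raises the barrier, counted from the reactant at its lowest located minimum, by 2.2 kcal/mol. And the other continuum case: going from the gas phase to the SMD (solvation model based on density) continuum model of toluene at B3LYP-D3(BJ)/def2-SVP, in electronic energy, raises the barrier, counted from the reactant at its lowest located minimum, by 1.2 kcal/mol. Finally the climb itself. With the saddle point and the minima on both sides kept as optimised at B3LYP-D3(BJ)/def2-SVP, the barrier in enthalpy above the reactant at its lowest located minimum in the gas phase comes to 16.1 kcal/mol at B3LYP-D3(BJ)/def2-SVP, 22.1 kcal/mol at B3LYP-D3(BJ)/def2-TZVP, 27.9 kcal/mol at M06-2X/def2-TZVP, 24.3 kcal/mol at PBE0-D3(BJ)/def2-SVP and 30.7 kcal/mol at ωB97M-V/def2-TZVP. The blind forecast of 33.0 kcal/mol for the barrier in enthalpy above the reactant at its lowest located minimum at ωB97M-V/def2-TZVP//B3LYP-D3(BJ)/def2-SVP in the gas phase lies 2.3 kcal/mol over the calculated value.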